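`COC[C@@H:6]1[O:1][O:4][O:7][CH2:2]1`

The bonds to keep an eye on are C2-C6, O4-O1, C2-O7 and O1-C6, and all four sit in this reaction: `COC[C@@H:6]1[O:1][O:4][O:7][CH2:2]1>>[O+:7]([O-:4])=[CH2:2].COC[CH:6]=[O:1]`. The step drawn here, read from left to right, is a cycloreversion of a primary ozonide to a carbonyl oxide and a carbonyl compound.

Read the left side of the arrow atom by atom. The starting material `COC[C@@H:6]1[O:1][O:4][O:7][CH2:2]1` is a five-membered ring of three oxygens in a row and two carbons. Walk round it from C6: C6 goes to O1, O1 to O4, O4 to O7, O7 to C2, and C2 back to C6. O4 is the middle oxygen and touches no carbon. O1 sits on C6 and O7 sits on C2, so each ring carbon has one ring oxygen and the other ring carbon as neighbours.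

The two carbons carry different things. C2 is a plain methylene end, with two hydrogens and nothing else. C6 has one hydrogen and a methoxymethyl group: the carbon next to C6 carries two hydrogens and an ether oxygen, and that oxygen carries a methyl group. The ether oxygen therefore stands two bonds away from C6. C6 is also the one stereocentre in the drawing. O1, O4 and O7 carry nothing outside the ring.

Now the bookkeeping. Two bonds break: C2-C6, the carbon-carbon bond of the ring, and O4-O1, one of the two oxygen-oxygen bonds. The other oxygen-oxygen bond stays in place. The ring is cut in two places and comes apart into two molecules. C2-O7 rises to a double bond. O1-C6 rises to a double bond.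

On the right of the arrow, C2, O7 and O4 make up the carbonyl oxide `[O+:7]([O-:4])=[CH2:2]`. Its carbon is double-bonded to O7, which bears a formal positive charge, and O4 at the end of the chain bears a formal negative charge. C6 and O1 make up the carbonyl compound `COC[CH:6]=[O:1]`, an aldehyde. C6 keeps its hydrogen and its methoxymethyl group, and O1 is its carbonyl oxygen. The side chain thus leaves unchanged with the aldehyde, while the carbonyl oxide has two hydrogens on C2 as its only substituents. C6 is no longer a stereocentre in the product. The three ring oxygens are shared out two to one.

Counted from the minimum at the reactant end of the path, the energies are electronic, at B3LYP-D3(BJ)/def2-SVP in the gas phase; how far a bond has come is measured by the share made of its change in Wiberg bond order from end to end of the path. 16.2 kcal/mol is the barrier, -1.8 kcal/mol the reaction energy. At the saddle point C2-C6 measures 1.90 Å (bond order 0.50) and O4-O1 measures 2.13 Å (bond order 0.33). There the two breaking bonds have come 57% of their way on the mean; in its class, 32 steps computed alike, the median is 54% and eight of ten lie between 53% and 58%: this step lies at the upper edge of that span. Up to a reaction energy of -10.1 kcal/mol, their median, these steps make up the more downhill half, with saddle points at a median of 54%; the other half at 56%: in this class the bonds have come less far at the saddle points of the more downhill steps; this step is of the less downhill half. Its class beside two others computed alike, in the order of their median reaction energies; each gives that median and the median of how far the bonds have come at the saddle points: 120 steps of the kind a 1,3-dipolar cycloaddition of an azomethine imine to an alkene: -37.5 kcal/mol, 31%; this step's own class, 32 steps: -10.1 kcal/mol, 54%; 408 steps of the kind a cheletropic loss of sulfur dioxide from a 3-sulfolene to a diene: +1.1 kcal/mol, 54%. Of every 100 steps of this step's class 0 have the bond in C2-C6's place further along at the saddle point, 91 the one in O4-O1's place, and in 9 the two are level or no call can be made; in this step O4-O1 is the further along. For steps of this kind ωB97M-V/def2-TZVP puts the reaction energy about 6 kcal/mol higher than B3LYP-D3(BJ)/def2-SVP does, which would make it about +4 kcal/mol for this step. Whether the step is uphill or downhill therefore depends on the level. At ωB97M-V/def2-TZVP the median reaction energy for this step's class would be about -4 kcal/mol in place of -10.1 kcal/mol. At ωB97M-V/def2-TZVP the median reaction energy for the cheletropic loss of sulfur dioxide from a 3-sulfolene to a diene would be about +14 kcal/mol in place of +1.1 kcal/mol.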